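At the reactant end of the path the two partners lie side by side with every bond as drawn. One partner is the thiolate `CC[S-:7]`, an ethyl group ending in a sulfur atom, S7, that carries the formal negative charge. The other is `Fc1ccc([CH2:3][Br:5])cc1`, a benzene ring bearing a fluorine atom and, opposite to it, a methylene carbon, C3, bonded to the bromine atom Br5. The labelled equation is `CC[S-:7].Fc1ccc([CH2:3][Br:5])cc1>>CC[S:7][CH2:3]c1ccc(F)cc1.[Br-:5]`. Reading it from left to right, S7-C3 forms and C3-Br5 breaks. The formal negative charge passes from sulfur to the departing bromide, and the products are the thioether `CCSCc1ccc(F)cc1` and `[Br-]`. The ring, the fluorine atom and the ethyl group are drawn alike on both sides of the arrow.

Several things remain open once the structures have been read. Does the path run through one stage or through several? Where along the path does the transition state lie? How high is the barrier, and how does the figure depend on the level of theory used for the energy? At which point does each of the two bonds reach the midpoint of its change?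

Two conventions are needed for what comes next. Throughout, by bond order is meant the Wiberg bond order in the IAO basis, by charge the IAO charge. As for energies, barriers are counted from the complex of the two partners; the geometries were optimised in that medium too; unless something else is named they are given in electronic energy, in a conductor-like polarizable continuum model of acetonitrile, at B3LYP-D3(BJ)/ma-def2-SVP (with p functions on hydrogen).

The place to begin is the reactant end, where the matter of interest is the distance between sulfur and the methylene carbon and the state of the bond to bromine. In the calculation, 3% into the stretch of the path in which the bonds change, the electronic energy at B3LYP-D3(BJ)/ma-def2-SVP (with p functions on hydrogen) in a conductor-like polarizable continuum model of acetonitrile stands at 1.6 kcal/mol above the complex of the two partners; S7-C3 is 3.26 Å long (bond order 0.05), C3-Br5 is 2.06 Å long (0.85).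

On the form of the profile, the path has a single stage. On the location of its summit, the transition state comes at 33% of the stretch of the path in which the bonds change, and judged by how far the bond changes have come, the transition state is early. The computed path has a barrier in electronic energy above the complex of the two partners at B3LYP-D3(BJ)/ma-def2-SVP (with p functions on hydrogen) in a conductor-like polarizable continuum model of acetonitrile that comes to 3.5 kcal/mol. A single-point energy on the same geometries gives a barrier in electronic energy above the complex of the two partners at ωB97M-V/def2-TZVP//B3LYP-D3(BJ)/ma-def2-SVP (with p functions on hydrogen) in a conductor-like polarizable continuum model of acetonitrile that comes to 8.3 kcal/mol.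

The progress of the individual bonds is stated for each by its own midpoint. For the bond to sulfur, S7-C3 reaches half of its change at 55% of the stretch of the path in which the bonds change. For the bond to bromine, C3-Br5 reaches half of its change at 41% of that stretch.

What is left to inspect is the product end, where attention goes to the same two distances and to the energy relative to the starting complex. There, 98% into the stretch of the path in which the bonds change, the electronic energy at B3LYP-D3(BJ)/ma-def2-SVP (with p functions on hydrogen) in a conductor-like polarizable continuum model of acetonitrile stands at 23.0 kcal/mol below the complex of the two partners; S7-C3 is 2.05 Å long (bond order 0.89), C3-Br5 is 3.09 Å long (0.03).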